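`N#Cc1ccc([C@@:8]2(c3ccccc3)[CH2:6][C:4](=O)[O:9]2)cc1`

Which bonds have to break in this step? Find C6-C4 and C8-O9 in the reaction as drawn: `N#Cc1ccc([C@@:8]2(c3ccccc3)[CH2:6][C:4](=O)[O:9]2)cc1>>N#Cc1ccc([C:8](c2ccccc2)=[CH2:6])cc1.O=[C:4]=[O:9]`.

The step drawn here, read from left to right, is a loss of carbon dioxide from a beta-lactone ([2+2] cycloreversion to an alkene).

Start on the left, with `N#Cc1ccc([C@@:8]2(c3ccccc3)[CH2:6][C:4](=O)[O:9]2)cc1`. You have one molecule here, and it contains a four-membered ring of three carbons and one oxygen. Which atoms are they? Take C8, the methylene carbon C6, the carbonyl carbon C4 and the ring oxygen O9, which is bonded to both C4 and C8. What stands on C8? You find a phenyl ring and a benzene ring with a cyano group para to C8, and the drawing gives this carbon a defined configuration. C6 carries two hydrogens. C4 carries its carbonyl oxygen outside the ring.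

Now look at the right side, where you count two molecules. The first is `[CH2:6]=[C:8](c1ccccc1)c1ccc(C#N)cc1`, an alkene with both aryl rings on C8 and a methylene end at C6. The second is `O=[C:4]=[O:9]`, carbon dioxide, built from C4, O9 and the carbonyl oxygen of the reactant.

What is new on this side? No pair of atoms gains a bond that was absent on the left. C6-C8 rises to a double bond, and O9-C4 rises to a double bond. What is gone? C6-C4 breaks and C8-O9 breaks, which parts the ring atoms into two pairs, C8 with C6 and C4 with O9. The configuration drawn at C8 is gone too, as C8 is now an alkene carbon.

The level is B3LYP-D3(BJ)/def2-SVP in the gas phase, for geometries and harmonic frequencies too; in this class one molecule becomes two; a reaction energy here is the product side's energy less the reactant side's, taken between the separate, relaxed molecules of the two sides.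

The electronic reaction energy of this step, -12.5 kcal/mol, becomes -14.8 kcal/mol with zero-point energy: the correction amounts to -2.3 kcal/mol.

The correction is a change in zero-point energy, the energy that every vibration keeps even at absolute zero: one molecule ends as two, so some vibrations have turned into free motion, and the product side holds less zero-point energy.

Leaving the class aside and counting all 8,144 computed steps in which one molecule becomes two, none larger than 24 non-hydrogen atoms, the corrections have their median at -3.8 kcal/mol; -5.0 kcal/mol to -2.4 kcal/mol holds four in five; where no class is known, take 3.8 kcal/mol off the electronic reaction energy and keep a margin of 1.4 kcal/mol.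

In this class by itself 172 steps are counted: a median correction of -2.6 kcal/mol, with four in five from -3.2 kcal/mol to -2.3 kcal/mol; this step lies at the upper end of that range.

The class's rule gives a further step's reaction energy with zero-point energy as its electronic reaction energy less 2.6 kcal/mol, give or take 0.6 kcal/mol (how far that range reaches from its median); what the margin covers is the correction's spread, not the error of a reaction energy.

This step by the coarser rule: -16.3 kcal/mol, against -14.8 kcal/mol from the calculation, a gap of 1.5 kcal/mol, outside that rule's margin of 1.4 kcal/mol.

The class's rule, worked likewise: -12.5 kcal/mol less 2.6 kcal/mol gives -15.1 kcal/mol, 0.3 kcal/mol from the computed -14.8 kcal/mol, inside the class's margin of 0.6 kcal/mol; of the two the class's rule lands nearer.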